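The forecaster saw the drawn structures, the list of bonds that change, the level and the medium. No length, bond order, charge or energy of the calculation reached it. The step as drawn is `C[C:8]1=[C:7](c2ccoc2)[N:2](C)[C:9](=[O:4])[C:1]1=O>>C[C:8](/[C:7](c1ccoc1)=[N:2]/C)=[C:1]=O.[C-:9]#[O+:4]`.

As drawn, from left to right, this step is a loss of carbon monoxide from a pyrrole-2,3-dione to an imidoylketene.

What can be read off the drawing? The reactant holds a five-membered ring. Its atoms are N2, C9, C1, C8 and C7, and C9 carries O4. N2 and C8 each bear a methyl group, and C7 bears the furan ring. Two bonds break, N2-C9 and C9-C1, and C9 leaves with O4 as carbon monoxide. What stays behind is an open chain: N2-C7 rises to a double bond, C1-C8 rises to a double bond, and C8-C7 drops to a single bond, while in the departing fragment C9-O4 rises to a triple bond.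

How should the two breaking bonds compare at the transition state? The forecaster reasoned that a bond between two carbonyl carbons would be weak, so C9-C1 should be stretched strongly. The forecaster judged N2-C9 to be an amide bond strengthened by the lone pair on nitrogen, and it expected this bond to resist cleavage longer. N2-C9 should therefore be stretched only moderately, with the departing fragment still tethered to nitrogen.

Where on the path should the transition state lie? The forecaster reasoned that the products would keep fewer bonds and would lie above the reactant in electronic energy. It concluded that the transition state would be late.

And the height of the barrier? The forecaster reasoned that the stability of carbon monoxide would help to hold the barrier down, and it settled on a single figure from that.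

The next question goes to the optimised structures, and it begins with the amide bond of the ring. The calculation has N2-C9 at 1.39 Å at the reactant end of the path and N2-C9 at 2.11 Å at the transition state. The forecast of 1.72 Å for N2-C9 came out 0.39 Å too short.

The bond between the two carbonyl carbons comes next. Here the computed structures show C9-C1 at 1.56 Å at the reactant end of the path and C9-C1 at 2.30 Å at the transition state. The forecast of 2.15 Å for C9-C1 came out 0.15 Å too short, which counts as a hit.

Lengths alone leave the electronic side of the change open. By bond order is meant the Wiberg bond order in the IAO basis, by charge the IAO charge, at B3LYP-D3(BJ)/def2-SVP. With that settled, how far have the bonds come at the saddle point? The breaking pair stands at N2-C9 with a bond order of 0.30 at the transition state and C9-C1 with a bond order of 0.22. The bond order of C9-C1 at the transition state, 0.22, is smaller than that of N2-C9, 0.30. In the chain the structure has N2-C7 with a bond order of 1.66 at the transition state and C1-C8 with a bond order of 1.50. The chain also holds C8-C7 with a bond order of 1.13, and the departing fragment has C9-O4 with a bond order of 2.33. Along the path the bonds change in one stage. The two breaking bonds have made 75% of their change in bond order on average at the transition state, and the blind forecast that the transition state would be late holds: the saddle point is late.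

What do the atoms at the breaking bonds carry? The charges are worth reading for C9 and its two neighbours in the ring, each at both points of the path. The central atom has 0.38 e on C9 at the reactant end of the path and 0.17 e on C9 at the transition state. Its carbonyl neighbour has 0.30 e on C1 at the reactant end of the path and 0.43 e on C1 at the transition state. The nitrogen has -0.17 e on N2 at the reactant end of the path and -0.24 e on N2 at the transition state.

What remains is the cost of the step. Unless something else is named, an energy here is an electronic energy at ωB97M-V/def2-TZVP on geometries from B3LYP-D3(BJ)/def2-SVP in the gas phase, and a barrier is counted from the minimum at the reactant end of the path. For the step as a whole the calculation gives a reaction energy of 33.0 kcal/mol in electronic energy between the minima at the two ends of the path at ωB97M-V/def2-TZVP//B3LYP-D3(BJ)/def2-SVP in the gas phase. The loss of the fragment demands a 48.0 kcal/mol barrier in electronic energy above the minimum at the reactant end of the path at ωB97M-V/def2-TZVP//B3LYP-D3(BJ)/def2-SVP in the gas phase. The blind forecast of 32.0 kcal/mol for the barrier in electronic energy above the minimum at the reactant end of the path at ωB97M-V/def2-TZVP//B3LYP-D3(BJ)/def2-SVP in the gas phase came out 16.0 kcal/mol too low.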